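`[CH:3]#[N+:5][CH2-:2].N#CC[CH:1]=[CH2:8]>>N#CC[C@@H:1]1[CH2:2][N:5]=[CH:3][CH2:8]1`

`[CH:3]#[N+:5][CH2-:2].COC(=O)O[CH:1]=[CH2:8]>>COC(=O)O[C@H:1]1[CH2:2][N:5]=[CH:3][CH2:8]1`

As drawn, from left to right, either reaction is a 1,3-dipolar cycloaddition of a nitrile ylide to an alkene.

One change separates the two drawings: the group on C1. The cyanomethyl member has a methylene there that carries a cyano group; the methoxycarbonyloxy member has an oxygen there, joined to a carbonyl carbon that also bears a methoxy group. The ylide is the same molecule in both members. C3 is a terminal carbon with one hydrogen, triply bonded to the positively charged N5, and N5 is bonded to C2, a methylene carbon with the negative charge. The other partner is in each case a terminal alkene, with C8 as its unsubstituted methylene end and C1 as the carbon that holds the group. Two bonds form in both reactions: C3-C8 and C2-C1. No bond breaks. C8-C1 drops to a single bond, and the triple bond at N5 ends up as a carbon-nitrogen double bond to C3. The changed group therefore sits directly on a reacting atom, one that takes a new bond. Each product is a five-membered cyclic imine with the ring atoms C1, C2, N5, C3 and C8, and C1 is a stereocentre as drawn.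

For either member a barrier is the height above the separated molecules; two barriers that lie 1.0 kcal/mol or less apart count as too close to call; the energies in both media rest on the geometries optimised in the gas phase; the kind of energy and the level stay the same throughout: electronic energy, at B3LYP-D3(BJ)/def2-SVP.

In the gas phase one finds a barrier of 3.2 kcal/mol for the cyanomethyl member and of 4.8 kcal/mol for the methoxycarbonyloxy member; the gap is 1.6 kcal/mol, and the lower barrier is the cyanomethyl member's.

The cyanomethyl member comes to a barrier of 5.7 kcal/mol in a conductor-like polarizable continuum model of acetonitrile, the methoxycarbonyloxy member to one of 6.5 kcal/mol; with 0.8 kcal/mol between the two, the barriers are too close to call.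

From the gas phase to the conductor-like model of acetonitrile the cyanomethyl member's barrier moves by +2.5 kcal/mol and the methoxycarbonyloxy member's by +1.7 kcal/mol; with its sign, as the methoxycarbonyloxy member's barrier less the cyanomethyl member's, the gap reads +1.6 kcal/mol and then +0.8 kcal/mol: a move of 0.8 kcal/mol.

For the 84 pairs counted in this class, which 96 reactions make up, the same change of medium moves a barrier by 1.9 kcal/mol in the median and a pair's gap by 0.5 kcal/mol, sizes without sign; eight of ten gaps move by 1.0 kcal/mol or less; where the gap is called in the gas phase, in 57 pairs, the order holds in the conductor-like model of acetonitrile in 51, turns in none and is too close to call in 6; this pair is among those counted.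

Where a further pair of the class comes in, the gap in the gas phase carries over to the conductor-like model of acetonitrile as it is, within 1.0 kcal/mol in eight cases of ten; a barrier by itself moves by 1.9 kcal/mol in the median, at least twice as far as a gap (0.5 kcal/mol); these numbers are on the change of medium alone, not on how true the continuum model is.

With 0.8 kcal/mol, the move of this pair's gap lies within the allowance of 1.0 kcal/mol; the pair's order, called in the gas phase, comes too close to call in the conductor-like model of acetonitrile.

How often such an estimate holds was counted on some computed cases of the class; for further cases it may hold less often.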